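`Fc1ccccc1[C@@H:8]1[CH2:2][CH:1]=[N:9]1`

How far has C2-C8 stretched when this ring reaches its saddle point?

I start from the structures: `Fc1ccccc1[C@@H:8]1[CH2:2][CH:1]=[N:9]1>>Fc1ccccc1/[CH:8]=[N:9]\[CH:1]=[CH2:2]`.

As drawn, from left to right, this step is a four-electron ring opening of a 1-azetine.

I read the left side. The ring has four atoms: C1, C2, C8 and N9. C2 is a methylene carbon. C8 carries one hydrogen and the fluorophenyl group. C1 and N9 share the double bond. Now the right side. The ring is gone, and the chain runs from the aryl group through C8, N9 and C1 to C2.

I list the changes. C2-C8 breaks. C2-C1 rises to a double bond. N9-C8 rises to a double bond. C1-N9 drops to a single bond. The aryl group sits on C8, at one end of the breaking bond.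

That leaves me with open questions. How far has each bond come at the saddle point? Which end of the breaking bond takes up electrons? Where on the path does the saddle point lie? How high is it?

For the bonds and atoms, charges are IAO charges and bond orders are Wiberg bond orders in the IAO basis, at B3LYP-D3(BJ)/def2-SVP.

I take the breaking bond now. The optimised reactant has C2-C8 at 1.57 Å at the reactant end of the path. The saddle point shows C2-C8 at 2.16 Å at the transition state. Its bonding comes out as a bond order of 0.53 for C2-C8. C2-C8 has covered 47% of the way to its product bond order.

The other three bonds carry a bond order of 1.32 for C2-C1, a bond order of 1.30 for N9-C8 and a bond order of 1.61 for C1-N9.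

Next, the electrons. The methylene end carries -0.29 e on C2 at the reactant end of the path, then -0.34 e on C2 at the transition state. The aryl-bearing end carries 0.01 e on C8 at the reactant end of the path, then 0.05 e on C8 at the transition state.

Where does this place the saddle point? The saddle point is central. The path has a single stage.

I turn to the energy. The level is ωB97M-V/def2-TZVP//B3LYP-D3(BJ)/def2-SVP in the gas phase and the energies are given in electronic energy, unless something else is named; a barrier is counted from the minimum at the reactant end of the path. The calculation gives a barrier of 39.8 kcal/mol in electronic energy above the minimum at the reactant end of the path at ωB97M-V/def2-TZVP//B3LYP-D3(BJ)/def2-SVP in the gas phase.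

And where does the step end? It closes with a -0.2 kcal/mol reaction energy in electronic energy between the minima at the two ends of the path at ωB97M-V/def2-TZVP//B3LYP-D3(BJ)/def2-SVP in the gas phase.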